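I start with the drawing: `N#CC[C@@H:5]1[CH:1]=[CH:7][C:4]1=O>>N#CC/[CH:5]=[CH:1]\[CH:7]=[C:4]=O`. C4 carries the carbonyl oxygen. C5 carries one hydrogen and a methylene group, and that methylene holds the cyano group. C1 and C7 each carry one hydrogen and share the double bond. The reactant ring has four atoms, and the carbonyl carbon sits in it. The step drawn here, read from left to right, is an electrocyclic ring opening of a cyclobutenone to a vinylketene.

Now the bookkeeping. C4-C5 breaks, and the ring opens with it. C7-C1 drops to a single bond. C4-C7 rises to a double bond. C1-C5 rises to a double bond. The cyano group stays on its methylene.

I have my questions. How long is the breaking bond at the saddle point? How far have the other three bonds moved? Does charge gather at one end of the breaking bond? How high is the climb, and where does the step end? I take them in turn.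

Length comes next. The reactant has a C4-C5 distance of 1.57 Å at the reactant end of the path. The saddle point has a C4-C5 distance of 2.13 Å at the transition state.

Now the bond orders. Charges are IAO charges and bond orders are Wiberg bond orders in the IAO basis, at B3LYP-D3(BJ)/def2-SVP. At the saddle point I find a C4-C5 bond order of 0.41 at the transition state. C4-C5 has made 59% of its change in bond order. The other three bonds show a C4-C7 bond order of 1.33, a C1-C5 bond order of 1.33 and a C7-C1 bond order of 1.45. The saddle point is central. Along the path the bonds change in one stage.

What about the two ends of the breaking bond? The reactant has C4 with a charge of 0.38 e at the reactant end of the path and C5 with a charge of -0.15 e. The saddle point has C4 with a charge of 0.40 e at the transition state and C5 with a charge of -0.22 e.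

Now the height. The setting, unless another is named: electronic energy, ωB97M-V/def2-TZVP//B3LYP-D3(BJ)/def2-SVP, the gas phase, with a barrier measured from the reactant at its lowest located minimum. In the calculation, one set of structures, the saddle point and the minima on both sides as optimised at B3LYP-D3(BJ)/def2-SVP, gives a barrier in electronic energy above the reactant at its lowest located minimum in the gas phase of 28.2 kcal/mol at B3LYP-D3(BJ)/def2-SVP, 28.6 kcal/mol at B3LYP/6-31G(d), 26.9 kcal/mol at B3LYP-D3(BJ)/def2-TZVP, 31.0 kcal/mol at M06-2X/6-311+G(d,p) and 31.2 kcal/mol at ωB97M-V/def2-TZVP.

Does a continuum medium move the climb? The barrier, counted from the reactant at its lowest located minimum, rises by 1.7 kcal/mol on the way from the gas phase into the SMD (solvation model based on density) continuum model of acetonitrile, at B3LYP-D3(BJ)/def2-SVP, in electronic energy.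

Where does the step end? I close the path with a -2.4 kcal/mol reaction energy in electronic energy between the reactant and the product, each at its lowest located minimum at ωB97M-V/def2-TZVP//B3LYP-D3(BJ)/def2-SVP in the gas phase.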